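Take nothing on trust; start at the reactant end, with the structures alone. The reaction as drawn is `C/[N+:9]([CH2-:2])=[CH:3]/C.C[C:4]#[C:7]c1ccoc1>>C[N:9]1[CH2:2][C:4](C)=[C:7](c2ccoc2)[C@H:3]1C`. As drawn, from left to right, this step is a 1,3-dipolar cycloaddition of an azomethine ylide to an alkyne. One partner, `[CH2-:2]/[N+:9](C)=[CH:3]\C`, has a methylene end, C2, with a formal negative charge, bonded to N9, which carries a formal positive charge and a methyl group. N9 is double-bonded to C3, and C3 bears a methyl group of its own. The other partner, `C[C:4]#[C:7]c1ccoc1`, has a triple bond between C4 and C7; C4 bears a methyl group and C7 a furan ring.

The drawing itself commits to this much. Two bonds form, C3-C7 and C2-C4. So the methyl-bearing C4 ends up bonded to C2, and C7, with its furan ring, ends up bonded to C3. In the product, `C[C:4]1=[C:7](c2ccoc2)[C@@H:3](C)[N:9](C)[CH2:2]1`, the atoms C2, C4, C7, C3 and N9 make a ring of five atoms. C3-N9 drops to a single bond, and C4 and C7 are now joined by a double bond. C3 ends up with a hydrogen, a methyl group, N9 and C7 around it. A sceptic wants numbers for all of this.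

What follows is electronic energy at B3LYP-D3(BJ)/def2-SVP in the gas phase, with each barrier counted from the complex of the two partners, wherever nothing else is named. Bond orders are Wiberg bond orders in the IAO basis and charges are IAO charges.

Take the two pairs that must bond, C3 with C7 and C2 with C4. How far apart are they at the opening of the stretch? 1% of the way along the stretch of the path in which the bonds change, the electronic energy at B3LYP-D3(BJ)/def2-SVP in the gas phase lies 4.3 kcal/mol above the complex of the two partners; C3-C7 measures 2.85 Å (bond order 0.05), C2-C4 measures 2.78 Å (0.07).

Now to the saddle point between the two ends. Where does the transition state lie? The transition state lies at 30% of the stretch of the path in which the bonds change. How high is it? The climb comes out as a barrier of 7.7 kcal/mol above the complex of the two partners, in electronic energy at B3LYP-D3(BJ)/def2-SVP in the gas phase. Beside it stands a barrier of 9.5 kcal/mol above the complex of the two partners, in electronic energy at ωB97M-V/def2-TZVP//B3LYP-D3(BJ)/def2-SVP in the gas phase. And how far have C3-C7 and C2-C4 come there, by bond order: is this transition state early or late? At the transition state the two forming bonds stand, on average, at 22% of their change in bond order; under 40% counts as early and over 60% as late, so it is early; the per cent of the stretch measures something else, the place on the way. As for the form of the path, the path runs in one stage.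

Now back to the same two pairs of atoms. How long are C3-C7 and C2-C4 at a point further along? 75% of the way along the stretch of the path in which the bonds change, the electronic energy at B3LYP-D3(BJ)/def2-SVP in the gas phase lies 26.0 kcal/mol below the complex of the two partners; C3-C7 measures 1.99 Å (bond order 0.72), C2-C4 measures 1.72 Å (0.88). The point at 75% of that stretch is not the path's end: its energy stands 47.2 kcal/mol above the minimum at the product end of the path. The step carries a reaction energy of -73.2 kcal/mol between the minima at the two ends of the path, in electronic energy at B3LYP-D3(BJ)/def2-SVP in the gas phase.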